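I start with the drawing, `CO[C:5](=[CH2:7])[O:8][CH2:3]/[CH:4]=[CH:2]/C(C)(C)C`. C5 carries a methoxy group, a double bond to the methylene C7, and the oxygen O8. O8 is tied to the methylene C3. C3 leads on to C4, and C4 is doubly bonded to C2. C2 holds a tert-butyl group. I count along the chain: C7, C5, O8, C3, C4, C2. Six atoms, with a double bond at each end of the chain.

Now the other side, `CO[C:5]([CH2:7][C@H:2](C(C)(C)C)[CH:4]=[CH2:3])=[O:8]`. C7 is joined to C2, so C7-C2 forms. O8 has let go of C3, so O8-C3 breaks. C5-O8 rises to a double bond, and the ester carbonyl appears. C3-C4 rises to a double bond, a vinyl group. C7-C5 drops to a single bond. C4-C2 drops to a single bond. C2 is now a stereocentre, with the tert-butyl group still on it. At the saddle point the reacting atoms form a ring of six atoms, in a boat shape.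

That is the step. How high is the climb? And from which point do I count it? I fix one convention and stay with it: what follows is electronic energy at ωB97M-V/def2-TZVP on geometries from B3LYP-D3(BJ)/def2-SVP in the gas phase wherever nothing else is named, with each barrier counted from the reactant at its lowest located minimum.

With that zero, the saddle point stands at a barrier in electronic energy above the reactant at its lowest located minimum at ωB97M-V/def2-TZVP//B3LYP-D3(BJ)/def2-SVP in the gas phase that comes to 27.3 kcal/mol.

There is a second place to stand. Following the path back from the saddle point ends in a minimum of its own, and from there I get a barrier in electronic energy above the minimum at the reactant end of the path at ωB97M-V/def2-TZVP//B3LYP-D3(BJ)/def2-SVP in the gas phase that comes to 25.1 kcal/mol.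

Same saddle point, two numbers. I go back to the lowest minimum and keep it.

Next question: what do other levels make of the same geometries? Side by side, the barrier in electronic energy above the reactant at its lowest located minimum in the gas phase, always with the saddle point and the minima on both sides as optimised at B3LYP-D3(BJ)/def2-SVP, comes to 21.3 kcal/mol at B3LYP-D3(BJ)/def2-SVP, 23.9 kcal/mol at PBE0-D3(BJ)/def2-TZVP, 28.0 kcal/mol at ωB97X-D/def2-SVP and 27.3 kcal/mol at ωB97M-V/def2-TZVP.

I take the shifts one at a time, against the level of the geometry. Set against B3LYP-D3(BJ)/def2-SVP, PBE0-D3(BJ)/def2-TZVP//B3LYP-D3(BJ)/def2-SVP raises the barrier, counted from the reactant at its lowest located minimum, by 2.6 kcal/mol, both in electronic energy in the gas phase. Set against B3LYP-D3(BJ)/def2-SVP, ωB97X-D/def2-SVP//B3LYP-D3(BJ)/def2-SVP raises the barrier, counted from the reactant at its lowest located minimum, by 6.7 kcal/mol, both in electronic energy in the gas phase.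

The surroundings are left. How does the barrier respond to a continuum around the molecule? Going from the gas phase to a conductor-like polarizable continuum model of toluene at B3LYP-D3(BJ)/def2-SVP, in electronic energy, moves the barrier, counted from the reactant at its lowest located minimum, by 0.3 kcal/mol, which counts as about the same. Going from the gas phase to the SMD (solvation model based on density) continuum model of toluene at B3LYP-D3(BJ)/def2-SVP, in electronic energy, moves the barrier, counted from the reactant at its lowest located minimum, by 0.2 kcal/mol, which counts as about the same. Going from the gas phase to a conductor-like polarizable continuum model of acetonitrile at B3LYP-D3(BJ)/def2-SVP, in electronic energy, moves the barrier, counted from the reactant at its lowest located minimum, by 0.6 kcal/mol, which counts as about the same. Going from the gas phase to the SMD (solvation model based on density) continuum model of acetonitrile at B3LYP-D3(BJ)/def2-SVP, in electronic energy, moves the barrier, counted from the reactant at its lowest located minimum, by 0.1 kcal/mol, which counts as about the same.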